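`CC(C)(C)[C:3](=[O:2])[SiH3:6]`

Start with what hangs on the reacting carbon: C3 bears a tert-butyl group, a silyl group through Si6, and O2 by a double bond. The whole reaction, with labels on the reacting atoms: `CC(C)(C)[C:3](=[O:2])[SiH3:6]>>CC(C)(C)[C:3][O:2][SiH3:6]`. As drawn, from left to right, this step is a 1,2-shift of silicon from carbon to oxygen in an acylsilane.

Three atoms carry the change: C3, O2 and Si6. On the left, C3 has three neighbours, namely the quaternary carbon of the tert-butyl group, O2 and Si6, and it holds no hydrogen. O2 is terminal, bonded to C3 alone. Si6 has four neighbours: C3 and three hydrogens. The tert-butyl group is a quaternary carbon with three methyl groups, and none of its bonds is among those that change, including its bond to C3. The three silicon-hydrogen bonds also stay as drawn. Si6-C3 breaks. Si6-O2 forms in the same step. C3-O2 drops to a single bond. Both structures hold the same atoms, so they are isomers. Neither side carries a formal charge, and neither side has a ring. New on the right is the link from Si6 to O2: O2 now bridges C3 and Si6. C3 now bears two groups, the tert-butyl group and O2, and is drawn as a carbene carbon.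

Geometries from B3LYP-D3(BJ)/def2-SVP; on them electronic energies in the gas phase, barriers from the reactant at its lowest located minimum. From M06-2X/def2-TZVP to ωB97M-V/def2-TZVP this step's barrier goes from 30.2 kcal/mol to 30.2 kcal/mol: by 0.0 kcal/mol. Eight of ten of the 43 steps of its class computed alike show a move between -0.5 kcal/mol and 0.0 kcal/mol, with a median of -0.2 kcal/mol: this step lies at the upper edge of that span. The class's median move, -0.2 kcal/mol, is small: what counts on a next step of this class computed alike is the allowance: the barrier at M06-2X/def2-TZVP with the median added came within 0.3 kcal/mol of the barrier at ωB97M-V/def2-TZVP in eight of ten or more of these steps. For this step too the sum came within the allowance: 30.0 kcal/mol, 0.2 kcal/mol from its barrier at ωB97M-V/def2-TZVP; with nothing added the two barriers lie 0.0 kcal/mol apart; this step is one of the 43 steps counted.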